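Notes to self on the cycloaddition of `[CH2:8]=[O+:9][O-:4]` to `CO[C:7]1=[CH:1]CCCC1=O`, written as a forecast followed by the calculation. What the forecaster could see: the two drawn reactants, the drawn product `CO[C@:7]12[CH2:8][O:9][O:4][C@H:1]1CCCC2=O`, the list of bonds that change, and the method. What it could not see: any energy, any distance, any bond order. For naming, partner A is `[CH2:8]=[O+:9][O-:4]`, which bears O4, C8 and O9, and partner B is `CO[C:7]1=[CH:1]CCCC1=O`, which bears C1 and C7.

Reading the drawings. Partner A is a chain of three heavy atoms, with the methylene carbon C8 at one end, O9 in the middle bearing the formal positive charge, and O4 at the other end bearing the formal negative charge. Partner B is a six-membered ring with a ketone; the ring double bond is C7-C1, C7 carries the methoxy group and sits next to the carbonyl carbon, and C1 carries one hydrogen. In the product C8-C7 is a new bond and O4-C1 is a new bond, so a five-membered ring with two neighbouring oxygens is fused onto the six-membered one. The arrangement of the saddle point is the exo one.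

Now the forecast. The forecaster reasoned that only pi bonds are given up while sigma bonds are made. It expected a strong release of energy from that, and so a transition state that should sit early. On the lengths, the forecaster pictured O4 as the nucleophilic end of the three-atom chain and C8 as the electrophilic end. It thought that the methoxy group would push electron density toward C1. C7 has no hydrogen and carries both the methoxy group and the acyl carbon, and the forecaster judged that this should make it the harder carbon to reach. It therefore expected C8-C7 to be the longer of the two forming bonds and O4-C1 the shorter one. On the barrier, the forecaster argued that a high-energy three-atom partner and good orbital overlap of the two partners should make the addition easy. It expected the demand at C7 and the loss of complexation to add something on top.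

On to the optimised saddle point, geometry before energy. At the carbon end the structure has C8-C7 measuring 2.31 Å at the transition state, against C8-C7 measuring 1.56 Å at the product end of the path. The blind forecast of 2.35 Å for C8-C7 at the transition state was 0.04 Å too long, which counts as a hit. At the oxygen end the same structure has O4-C1 measuring 2.29 Å, and the finished bond is O4-C1 measuring 1.42 Å at the product end of the path. For this distance, the blind forecast of 2.05 Å for O4-C1 at the transition state was 0.24 Å too short.

Next question: how much bonding is there at those distances? A convention to fix beforehand: bond orders are Wiberg bond orders in the IAO basis and charges are IAO charges, at B3LYP-D3(BJ)/def2-SVP. Along the new carbon-carbon contact the analysis gives a C8-C7 bond order of 0.24 at the transition state, and along the new oxygen-carbon contact an O4-C1 bond order of 0.24. The two pi bonds that have to give way stand at a C8-O9 bond order of 1.38 and a C7-C1 bond order of 1.45. Expressed as progress, the two forming bonds have made 24% of their change in bond order on average. The index that sets the changing bonds against each other comes out as a synchronicity of 0.99 at the transition state, and along the path the bonds change in one stage. Where the saddle point lies on the path: the blind forecast that the transition state would be early holds: this is an early transition state.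

A side note on electron flow between the fragments: partner A has taken up 0.10 e of charge at the transition state.

Energies come last. Convention for these notes: the level is ωB97M-V/def2-TZVP//B3LYP-D3(BJ)/def2-SVP in the gas phase and the energies are given in electronic energy, unless something else is named; a barrier is counted from the complex of the two partners. Across the whole step the calculation finds a reaction energy of -53.4 kcal/mol in electronic energy between the minima at the two ends of the path at ωB97M-V/def2-TZVP//B3LYP-D3(BJ)/def2-SVP in the gas phase. A decomposition is also available, counted from another starting point: the 6.5 kcal/mol of electronic energy to distort partner A, the 4.1 kcal/mol of electronic energy to distort partner B and the electronic interaction energy of -17.4 kcal/mol between them add up to the barrier of -6.8 kcal/mol in electronic energy above the separated molecules at B3LYP-D3(BJ)/def2-SVP in the gas phase. Within it, the electronic distortion energy of partner A at B3LYP-D3(BJ)/def2-SVP in the gas phase, 6.5 kcal/mol, is larger than that of partner B, 4.1 kcal/mol. Finally the climb from the complex itself, which comes out as a barrier of 5.4 kcal/mol in electronic energy above the complex of the two partners at ωB97M-V/def2-TZVP//B3LYP-D3(BJ)/def2-SVP in the gas phase. As to that height, the blind forecast of 9.0 kcal/mol for the barrier in electronic energy above the complex of the two partners at ωB97M-V/def2-TZVP//B3LYP-D3(BJ)/def2-SVP in the gas phase was 3.6 kcal/mol too high.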